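`N#[C:3][CH2:8][NH:9][C:7](N)=[CH2:4]`

Take the reactant and read round the reacting atoms with me. C3 is the carbon of a cyano group, and that group sits on the methylene carbon C8. C8 is bonded to N9, a nitrogen with one hydrogen, and N9 is bonded to C7. C7 carries an amino group and a double bond to the terminal methylene carbon C4. The reaction as drawn is `N#[C:3][CH2:8][NH:9][C:7](N)=[CH2:4]>>N#[C:3][CH2:4]/[C:7](N)=[NH+:9]\[CH2-:8]`. What changes in this step is this: a carbon-carbon bond forms, a carbon-carbon bond breaks, a carbon-nitrogen single bond becomes a double bond and a carbon-carbon double bond becomes a single bond; the class of this step holds steps that start from one molecule, taken from a public data set and computed anew, that share one pattern of such changes with it. In the steps of one class the same bonds change and the same ones share an atom; the members have at most 9 non-hydrogen atoms.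

What stands on the left? One neutral open chain with three nitrogens: the cyano nitrogen, N9 and the amino nitrogen. And on the right? One molecule again, neutral overall, now drawn with two formal charges. Which bonds do you follow between the two? C8-C3 breaks and C4-C3 forms, and the cyano group is now attached to C4. C7-C4 drops to a single bond. What does each reacting atom bear in the product? C4 is a methylene group between C7 and the cyano group. C7 has a new double bond, to N9, with the amino group beside it. N9 bears its hydrogen and a formal positive charge, and C8 is a methylene end with a formal negative charge.

In this class one molecule passes through the saddle point; level, geometries and harmonic frequencies: B3LYP-D3(BJ)/def2-SVP, gas phase; both barriers count from the minimum at the reactant end of the path. Vibrations keep half a quantum each even at absolute zero: the zero-point energy; its change on the way to the saddle point goes into the barrier. The electronic barrier of this step, 44.0 kcal/mol, becomes 42.4 kcal/mol with zero-point energy: the correction amounts to -1.6 kcal/mol. In the 36 steps counted for this class the median correction is -2.8 kcal/mol, four in five from -3.6 kcal/mol to -1.4 kcal/mol; this step's correction lies inside that range. For a further step of the class: its electronic barrier less 2.8 kcal/mol, margin 1.4 kcal/mol: enough in at least four of five counted steps. The rule's answer for this step is 41.2 kcal/mol, the calculated barrier 42.4 kcal/mol; they part by 1.2 kcal/mol: inside the margin.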